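The question is how high the barrier of this step stands and how that figure shifts with level and medium. As drawn, `C[n:6]1[n:7][n:5][c:8](-c2ccc(-c3c(F)c(F)c(F)c(F)c3F)cc2)[n:1]1>>C[N-:6][N+:1]#[C:8]c1ccc(-c2c(F)c(F)c(F)c(F)c2F)cc1.[N:7]#[N:5]` has a methyl group on N6 and a phenyl ring on C8, and that phenyl ring carries a pentafluorophenyl ring at its para position. In the ring, C8 is bonded to N5 and N1, and N6 is bonded to N7 and N1. C8-N5 and N6-N7 break, which sets N7 and N5 free as dinitrogen. C8-N1 is drawn as a triple bond in the product, with a negative charge on N6 and a positive charge on N1. The step drawn here, read from left to right, is a loss of dinitrogen from a 2,5-disubstituted tetrazole to a nitrile imine.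

The forecaster reasoned that the ring would have to give up its stabilisation before the dinitrogen molecule is complete. The aryl group on C8 should help the growing nitrile imine by conjugation and lower the barrier somewhat. The forecaster mistakenly thought that the methyl group on N6, as a mild donor, would help to carry the negative charge there, though electron donation tends to destabilise such a charge. The pentafluorophenyl ring should matter little to either energy. The forecaster expected the formation of dinitrogen to be strongly favourable. It reasoned that the lost ring stabilisation and the high-energy dipole would roughly cancel that gain. The products should therefore lie above the tetrazole in electronic energy.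

Unless something else is named, an energy here is an electronic energy at ωB97M-V/def2-TZVP on geometries from B3LYP-D3(BJ)/def2-SVP in the gas phase, and a barrier is counted from the reactant at its lowest located minimum. The calculation places the saddle point at a 52.4 kcal/mol barrier in electronic energy above the reactant at its lowest located minimum at ωB97M-V/def2-TZVP//B3LYP-D3(BJ)/def2-SVP in the gas phase. On the height of this climb, the blind forecast of 42.0 kcal/mol for the barrier in electronic energy above the reactant at its lowest located minimum at ωB97M-V/def2-TZVP//B3LYP-D3(BJ)/def2-SVP in the gas phase lies 10.4 kcal/mol under the calculated value.

The same saddle point can be quoted at other levels. With the saddle point and the minima on both sides kept as optimised at B3LYP-D3(BJ)/def2-SVP, the barrier in electronic energy above the reactant at its lowest located minimum in the gas phase comes to 44.2 kcal/mol at B3LYP-D3(BJ)/def2-SVP, 40.6 kcal/mol at B3LYP-D3(BJ)/def2-TZVP, 52.5 kcal/mol at ωB97X-D/def2-TZVP and 52.4 kcal/mol at ωB97M-V/def2-TZVP. Set against the level of the geometries, going from B3LYP-D3(BJ)/def2-SVP to B3LYP-D3(BJ)/def2-TZVP//B3LYP-D3(BJ)/def2-SVP, in electronic energy in the gas phase, lowers the barrier, counted from the reactant at its lowest located minimum, by 3.6 kcal/mol, while going from B3LYP-D3(BJ)/def2-SVP to ωB97X-D/def2-TZVP//B3LYP-D3(BJ)/def2-SVP, in electronic energy in the gas phase, raises the barrier, counted from the reactant at its lowest located minimum, by 8.3 kcal/mol.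

The medium comes last. For acetonitrile, going from the gas phase to a conductor-like polarizable continuum model of acetonitrile at B3LYP-D3(BJ)/def2-SVP, in electronic energy, raises the barrier, counted from the reactant at its lowest located minimum, by 3.3 kcal/mol, and going from the gas phase to the SMD (solvation model based on density) continuum model of acetonitrile at B3LYP-D3(BJ)/def2-SVP, in electronic energy, raises the barrier, counted from the reactant at its lowest located minimum, by 4.5 kcal/mol. For toluene, going from the gas phase to a conductor-like polarizable continuum model of toluene at B3LYP-D3(BJ)/def2-SVP, in electronic energy, raises the barrier, counted from the reactant at its lowest located minimum, by 1.8 kcal/mol, and going from the gas phase to the SMD (solvation model based on density) continuum model of toluene at B3LYP-D3(BJ)/def2-SVP, in electronic energy, raises the barrier, counted from the reactant at its lowest located minimum, by 2.8 kcal/mol.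

What remains is where the step leads. The path ends with a reaction energy of 28.6 kcal/mol in electronic energy between the minima at the two ends of the path at ωB97M-V/def2-TZVP//B3LYP-D3(BJ)/def2-SVP in the gas phase. The same path shows a reaction energy of 25.5 kcal/mol in electronic energy between the minima at the two ends of the path at B3LYP-D3(BJ)/def2-SVP in the gas phase. Separation gives a reaction energy of 29.1 kcal/mol in electronic energy between the separate, relaxed molecules of the two sides at ωB97M-V/def2-TZVP//B3LYP-D3(BJ)/def2-SVP in the gas phase. The blind forecast of 8.0 kcal/mol for the reaction energy in electronic energy between the separate, relaxed molecules of the two sides at ωB97M-V/def2-TZVP//B3LYP-D3(BJ)/def2-SVP in the gas phase lies 21.1 kcal/mol under the calculated value.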